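`COC(=O)[CH:1]=[N+:8]=[N-:3].FC(F)[C:6]#[CH:9]`

How do the barrier and the transition state of the addition of a diazo compound to an alkyne change when the group on C1 is phenyl in place of methoxycarbonyl?

The diazo compound of the first member is `COC(=O)[CH:1]=[N+:8]=[N-:3]`, with the methoxycarbonyl group on C1; C1 is bonded to N8, and N8 is bonded to the terminal N3. The second member has `c1ccc([CH:1]=[N+:8]=[N-:3])cc1`, with a phenyl group on the same carbon. Both meet `FC(F)[C:6]#[CH:9]`, in which C6 bears the difluoromethyl group and C9 bears a hydrogen. The reactions as drawn are `COC(=O)[CH:1]=[N+:8]=[N-:3].FC(F)[C:6]#[CH:9]>>COC(=O)[C@@H:1]1[N:8]=[N:3][CH:9]=[C:6]1C(F)F` and `c1ccc([CH:1]=[N+:8]=[N-:3])cc1.FC(F)[C:6]#[CH:9]>>FC(F)[C:6]1=[CH:9][N:3]=[N:8][C@H:1]1c1ccccc1`. C1-C6 forms and N3-C9 forms, so a five-membered ring closes from C1, N8, N3, C9 and C6. C1-N8 drops to a single bond, and C6-C9 drops from a triple to a double bond. The group that varies sits directly on an atom that gains a bond, and the other reacting atom of the diazo compound, N3, stands two bonds from C1.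

From the structures, the forecaster reasoned that the difluoromethyl group would make the alkyne an electron-poor partner. The diazo compound should then act as the donor through C1 and N3. The forecaster expected the ester group to draw density away from C1 and to leave the diazo compound less nucleophilic there. It expected the phenyl group to keep C1 nucleophilic, which would give the better electronic match with the alkyne. The forecaster concluded that the phenyl member would have the lower barrier, and it guessed a size for the gap as well.

Barriers are counted from the separated molecules; unless something else is named they are given in electronic energy, in the gas phase, at ωB97M-V/def2-TZVP//B3LYP-D3(BJ)/def2-SVP. On the order of the two members, the blind forecast that the phenyl member would have the lower barrier holds: the barrier in electronic energy above the separated molecules at ωB97M-V/def2-TZVP//B3LYP-D3(BJ)/def2-SVP in the gas phase for the phenyl member, 11.0 kcal/mol, is lower than that for the methoxycarbonyl member, 16.0 kcal/mol. The blind forecast of 3.0 kcal/mol for the gap by which the phenyl member would lie below the other, both barriers taken in electronic energy above the separated molecules at ωB97M-V/def2-TZVP//B3LYP-D3(BJ)/def2-SVP in the gas phase, came out 2.0 kcal/mol too small, which counts as a hit. The barrier in electronic energy above the separated molecules at ωB97M-V/def2-TZVP//B3LYP-D3(BJ)/def2-SVP in the gas phase of the methoxycarbonyl member lies 5.0 kcal/mol above that of the phenyl member.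

Next come the transition states, in which the reacting atoms form a ring of five atoms. The methoxycarbonyl member has its carbonyl group on C1 s-trans. Bond orders are Wiberg bond orders in the IAO basis and charges are IAO charges, at B3LYP-D3(BJ)/def2-SVP. The change sits on C1, and the bond to ask about now is C1-C6. The methoxycarbonyl member has a C1-C6 distance of 2.22 Å at the transition state of the methoxycarbonyl member, and the phenyl member has a C1-C6 distance of 2.25 Å at the transition state of the phenyl member. For the other new bond, N3-C9, the two members are about the same in the N3-C9 distance, the charge on C6 and the charge on C9, all at the transition state. Within the phenyl member, C1-C6 and N3-C9 are about equally far along at the transition state of the phenyl member. The transition state is early in both members.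

The charges on the two diazo atoms that take up new bonds come next. At C1, the charge on C1 at the transition state of the methoxycarbonyl member, -0.18 e, is more negative than that at the transition state of the phenyl member, -0.12 e. At N3, the charge on N3 at the transition state of the phenyl member, -0.08 e, is more negative than that at the transition state of the methoxycarbonyl member, -0.04 e.

The step ends at the rings `COC(=O)[C@@H]1N=NC=C1C(F)F` and `FC(F)C1=CN=N[C@H]1c1ccccc1`, and the reaction energy in electronic energy between the separate, relaxed molecules of the two sides at ωB97M-V/def2-TZVP//B3LYP-D3(BJ)/def2-SVP in the gas phase for the methoxycarbonyl member, -52.2 kcal/mol, is higher than that for the phenyl member, -56.8 kcal/mol. Finally, the barrier in electronic energy above the separated molecules at B3LYP-D3(BJ)/def2-SVP in the gas phase for the methoxycarbonyl member, 11.6 kcal/mol, is higher than that for the phenyl member, 7.1 kcal/mol.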